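The starting molecule is an allyl vinyl ether in which a ketene aminal carbon carries a dimethylamino group, a terminal methylene and an ether oxygen; that oxygen is bound to a stereocentre bearing a trifluoromethoxy group and a vinyl group. The labelled reaction is `CN(C)[C:6]([O:7][C@H:4](OC(F)(F)F)[CH:9]=[CH2:3])=[CH2:1]>>CN(C)[C:6](=[O:7])[CH2:1][CH2:3]/[CH:9]=[CH:4]/OC(F)(F)F`. The product is a dimethylamide with an enol ether at the far end of its chain. C1-C3 forms and O7-C4 breaks, and the reacting atoms make a ring of six atoms at the transition state, a boat.

In the order reactant end of the path, transition state, product end, the bonds that change have these Wiberg orders (IAO basis, at B3LYP-D3(BJ)/def2-SVP): C1-C3 0.01, 0.28, 1.00; O7-C4 0.96, 0.45, 0.01; C6-O7 0.97, 1.26, 1.66; C4-C9 1.00, 1.29, 1.88; C1-C6 1.78, 1.43, 0.97; C9-C3 1.96, 1.58, 1.03.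

O7-C4 is the bond between the ether oxygen and the carbon that bears the trifluoromethoxy group, and C1-C3 joins the two terminal methylene carbons; of the bonds that form or break, O7-C4, which breaks, has come furthest at the transition state, 54% of its change in bond order, and C1-C3, which forms, least, 28%. In the mode that belongs to the single imaginary frequency of 449i cm-1 at the transition state, O7-C4 has the largest share of the stretching of the two forming and breaking bonds: 62%.

Atom by atom, the IAO charge, at B3LYP-D3(BJ)/def2-SVP, in e at the reactant end of the path, the transition state, the product end: C1 -0.41, -0.40, -0.29; C6 0.29, 0.34, 0.41; O7 -0.36, -0.48, -0.50; C4 0.26, 0.19, 0.03; C9 -0.15, -0.21, -0.18; C3 -0.27, -0.22, -0.22.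

O7 is the ether oxygen of the reactant, placed between the carbon that holds the dimethylamino group and the stereocentre, and it is the carbonyl oxygen of the amide in the product; the largest shift toward negative charge among the labelled atoms on the way to the transition state is O7's: 0.12 e. By the transition state about half of the shift in charge on the labelled atoms has taken place. The Wiberg orders of an atom's own changing bonds, summed at the reactant end of the path, then at the transition state, then at the product end: O7 (O7-C4 and C6-O7): 1.93, 1.71, 1.67, with a value at the transition state that is neither its lowest nor its highest by as much as 0.10.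

For the passage through the six-membered boat in which C1-C3 forms, the calculation gives a barrier in electronic energy above the reactant at its lowest located minimum at ωB97M-V/def2-TZVP//B3LYP-D3(BJ)/def2-SVP in the gas phase that comes to 26.9 kcal/mol.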